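The bonds to be made and broken stand in the reaction as drawn, `Cc1ccc([C:7](/[CH:4]=[C:2](/C)[O:8][CH:1]=O)=[O:3])cc1>>Cc1ccc(/[C:7](=[CH:4]/[C:2](C)=[O:8])[O:3][CH:1]=O)cc1`: O3-C1 forms and O8-C1 breaks.

The step drawn here, read from left to right, is a 1,5-shift of an acyl group between the two oxygens of an enol ester of a 1,3-dicarbonyl compound.

What does the reactant hold? C7 carries a para-tolyl group and a double bond to O3, which makes it a ketone carbon. C4 bears one hydrogen and is doubly bonded to C2. C2 carries a methyl group and O8, and O8 links C2 to C1.

Which group changes its partner? C1 bears one hydrogen and a doubly bonded oxygen that has no label, and this makes it the carbon of a formyl group. The hydrogen and that oxygen stay on C1 in the step. The partner of C1 changes from O8 to O3.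

Where do the two oxygens stand as drawn? Counting from O3 along C7, C4 and C2 to O8 gives a chain of five atoms. O8 carries the formyl group at one end, and O3 carries no acyl group at the other. The double bond between C4 and C2 is drawn with C7 and O8 on the same side and the methyl group on the opposite side.

What happens to the bonds of the chain? C7-C4 rises to a double bond, and O3-C7 drops to a single bond. C4-C2 drops to a single bond, and C2-O8 rises to a double bond.

What is new in the product? In `C[C:2](=[O:8])/[CH:4]=[C:7](\[O:3][CH:1]=O)c1ccc(C)cc1`, the formyl group sits on O3, C7 is the enol carbon of the new ester, and C2 is a methyl ketone carbon. As drawn, O3 and C2 lie on the same side of the new double bond.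

The geometries come from B3LYP-D3(BJ)/def2-SVP; the barriers, electronic energies in the gas phase, count from the reactant at its lowest located minimum. This step's barrier reads 10.1 kcal/mol at B3LYP-D3(BJ)/def2-SVP and 11.3 kcal/mol at ωB97M-V/def2-TZVP, a move by +1.2 kcal/mol. That move has a median of +1.8 kcal/mol in its class (160 steps computed alike) and runs from +1.0 kcal/mol to +2.9 kcal/mol in eight of ten: this step lies inside that span. A next step of this class computed alike: its barrier at B3LYP-D3(BJ)/def2-SVP plus the class's median, give or take 1.1 kcal/mol, is what to expect at ωB97M-V/def2-TZVP: it held in eight of ten or more of these steps. For this step the sum is 11.9 kcal/mol and the barrier at ωB97M-V/def2-TZVP 11.3 kcal/mol: 0.6 kcal/mol apart, within the allowance.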